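`CO[C:4]1=[C:1](O[Si](C)(C)C)[CH2:2][S:8](=O)(=O)[CH2:7]1>>CO[C:4]([C:1](O[Si](C)(C)C)=[CH2:2])=[CH2:7].O=[S:8]=O`

`CO[C:4]1=[C:1](OC(C)C)[CH2:2][S:8](=O)(=O)[CH2:7]1>>CO[C:4]([C:1](OC(C)C)=[CH2:2])=[CH2:7].O=[S:8]=O`

As drawn, from left to right, either reaction is a cheletropic loss of sulfur dioxide from a 3-sulfolene to a diene.

The trimethylsiloxy member and the isopropoxy member share one ring, five-membered, of four carbons and one sulfur, and the sulfur bears two oxo oxygens. Going round the ring from the sulfur S8, one meets the methylene carbon C2, then C1, then C4, then the methylene carbon C7, which is bonded to S8. C1 and C4 are joined by the ring's double bond, and C4 carries a methoxy group in both members. The bonds that break are C2-S8 and C7-S8, the two ring bonds of the sulfur. Neither reaction joins two atoms that were unbonded in the reactant. Among the ring carbons, C2-C1 rises to a double bond, C4-C7 rises to a double bond, and C1-C4 drops to a single bond. The one group that is changed stands on C1: trimethylsiloxy in one member, isopropoxy in the other, each bound through its oxygen. C1 neither gains nor loses a bond to any atom; it is next to C2, which loses its bond to S8. The products are sulfur dioxide and an open-chain diene, whose carbon backbone runs C2, C1, C4, C7, with the methoxy group on C4 and the changed group on C1.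

One set of geometries, from the gas phase, serves both media; the barriers are given in electronic energy, all of them at B3LYP-D3(BJ)/def2-SVP; for either member a barrier is the height above the reactant at its lowest located minimum; gaps of 1.0 kcal/mol or less are left uncalled. The trimethylsiloxy member comes to a barrier of 15.9 kcal/mol in the gas phase, the isopropoxy member to one of 18.1 kcal/mol; between the two lies a gap of 2.2 kcal/mol, the trimethylsiloxy member being the lower. In a conductor-like polarizable continuum model of acetonitrile the barrier is 16.2 kcal/mol for the trimethylsiloxy member and 17.9 kcal/mol for the isopropoxy member; the trimethylsiloxy member's is the lower by 1.7 kcal/mol. Between the gas phase and the conductor-like model of acetonitrile the two barriers move by +0.3 kcal/mol (the trimethylsiloxy member) and -0.2 kcal/mol (the isopropoxy member); taken as the isopropoxy member's barrier less the trimethylsiloxy member's, the gap is +2.2 kcal/mol in the gas phase and +1.7 kcal/mol in the conductor-like model of acetonitrile, a move of 0.5 kcal/mol. For the 397 pairs counted in this class, which 293 reactions make up, by size, the median move is 0.9 kcal/mol for a barrier and 0.7 kcal/mol for a gap, and eight gaps of ten move by 1.5 kcal/mol or less; among the 225 pairs with a called gap in the gas phase the order is the same in the conductor-like model of acetonitrile for 173, the other way round for 1 and too close to call for 51; this pair is among those counted. With a further pair of the class in view, the gap in the conductor-like model of acetonitrile is estimated as the gap in the gas phase, plus or minus 1.5 kcal/mol in eight cases of ten; a barrier by itself moves by 0.9 kcal/mol in the median, more than a gap (0.7 kcal/mol) but less than twice as far; what is counted is what the change of medium does to a pair's gap, not the error of the continuum model. With 0.5 kcal/mol, the move of this pair's gap lies within the allowance of 1.5 kcal/mol; the order of the two holds, with the trimethylsiloxy member the lower in the gas phase as in the conductor-like model of acetonitrile.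

How often such an estimate holds was counted on some computed cases of the class; for further cases it may hold less often.

On the same geometries the more reliable ωB97M-V/def2-TZVP gives gas-phase barriers of 30.4 kcal/mol for the trimethylsiloxy member and 32.4 kcal/mol for the isopropoxy member.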